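What could the forecaster see? Structures, and the list of bonds that change. What could it not see? Any number of the calculation. I begin with the same drawing.

Here is the reaction as drawn: `COC[C@@H](C)[N@H+:9](Cc1cc([C@]2(C)CCSC(N)=N2)c(F)cc1F)[C@:11](Oc1ccccc1)(OC(C)(C)C)[O-:1].c1cc[c:7](=[O:3])[nH:8]c1>>C1SC(N)=N[C@@](C)(C1)c1c(cc(c(c1)C[N:9]([C@@H](COC)C)[C@:11](OC(C)(C)C)([OH:1])Oc1ccccc1)F)F.[OH:3][c:7]1cccc[n:8]1`.

The change drawn is a proton relay via 2-pyridone that turns a zwitterionic tetrahedral adduct into the neutral one.

I read the left side. N9 carries H9 and a formal positive charge. O1 is bonded to C11 and carries a formal negative charge. C11 also bears a phenoxy group and a tert-butoxy group. The pyridone carries H8 on N8, and its carbonyl oxygen O3 is bonded to C7. Now the right side. The former H8 stands on O1, and the former H9 stands on O3. N9 is a neutral amine nitrogen. The second molecule is a hydroxypyridine. So two bonds form, O1-H8 and H9-O3. Two bonds break, N9-H9 and N8-H8.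

Now the forecaster's reasoning. The forecaster reasoned that a charge-separated adduct would be very high in energy. It expected the heavy atoms to move little, so the barrier should be low. The forecaster argued that O1 would be the strongest base present. It judged the nitrogen-hydrogen bond of the pyridone fairly acidic. It expected H8 to be largely on O1 at the transition state. That oxygen-hydrogen distance should be longer than a normal hydroxyl bond. The forecaster judged the ammonium a modest acid toward a neutral carbonyl oxygen. It expected H9 to leave only once O3 gained negative charge from the loss of H8. H9 should be in flight at the saddle point and nearer N9 than O3. N9-H9 should be stretched beyond its normal length. The forecaster concluded that this second transfer would set the barrier.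

I turn to the calculation.

Coordinates and energies are those of OrbMol v2, which is a neural network potential.

Counting starts at the reactant-side minimum, with gas-phase electronic energy; in that minimum the molecules lie together as a single complex.

How high is the step? I commit to one number. The calculation gives the step a 9.9 kcal/mol barrier. The blind guess of 4.0 kcal/mol for the barrier proved 5.9 kcal/mol too low. The step as a whole comes with a reaction energy of 3.0 kcal/mol, between the path's two minima, where the products lie together as one complex. At this level the charge-separated adduct lies lower than the forecaster expected, with its complex below that of the products. One conformer and arrangement of the partners was followed, and a lower one may exist.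

Now the bonds, proton by proton. I take H8 on the pyridone side. The reactant holds N8-H8 at 1.04 Å at the path's reactant end. The transition state has an N8-H8 length of 1.59 Å at the transition state.

I move to the other side of H8. The product has an O1-H8 distance of 0.99 Å at the end of the path. The saddle point has O1-H8 measuring 1.03 Å in the transition state. The guess of 1.12 Å for O1-H8 was 0.09 Å too long.

Next is H9 on the oxygen side. The saddle point has an H9-O3 distance of 1.28 Å in the transition state. The product has H9-O3 of length 0.97 Å at the path's product end. I set the two new bonds side by side: H9-O3 in the transition structure, 1.28 Å, is longer than O1-H8, 1.03 Å.

How far has each bond changed? Lengths alone leave that open for me. GFN2-xTB gave the bond orders, of Wiberg's kind. For H8, the transition state shows O1-H8 with a bond order of 0.70 at the saddle point and N8-H8 with a bond order of 0.15.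

The heavy atoms have their own numbers. Around C11 and C7, the transition state shows C11-O1 with a bond order of 1.06, N9-C11 with a bond order of 0.86 and O3-C7 with a bond order of 1.27.

I come back to H9. The transition state shows H9-O3 with a bond order of 0.38 and N9-H9 with a bond order of 0.50.

One length remains open. Then N9-H9, the bond that breaks on the ammonium side. The reactant has N9-H9 of length 1.03 Å at the reactant end of the path. The saddle point has N9-H9 at 1.24 Å in the transition structure. The forecast of 1.15 Å for N9-H9 ended up 0.09 Å too short. The potential approximates ωB97M-V in def2-TZVPD. A shift fitted to DFT on similar steps lowered the energy of the saddle point by three tenths of a kcal/mol. The electronic energies hold no zero-point energy, and a hydrogen moves in this step. Not drawn is a hydrogen bond at the start, from a hydrogen on nitrogen of the substrate to O3.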